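`[H]/N=C(\C)[CH:4](C)[N+:2]#[C-:7]`

One bond to make, C4-C7, and one to break, C4-N2, are all that `[H]/N=C(\C)[CH:4](C)[N+:2]#[C-:7]>>[H]/N=C(\C)[CH:4](C)[C:7]#[N:2]` asks for. What changes in this step is this: a carbon-carbon bond forms and a carbon-nitrogen bond breaks; the class of this step holds steps that start from one molecule, taken from a public data set and computed anew, that share one pattern of such changes with it. Of a structure only the changing bonds, and which of them have an atom in common, decide on membership; 10 non-hydrogen atoms is the largest member's size. The reactant is an open-chain isocyanide of seven non-hydrogen atoms, five carbons and two nitrogens. Its reacting centre is C4, a saturated carbon that carries one hydrogen, one methyl group, the isocyano group through N2, and an imine carbon. That imine carbon bears a second methyl group and is double-bonded to a nitrogen with one hydrogen on it. In the isocyano group, N2 carries the formal positive charge and C7 the formal negative charge; these two atoms share a triple bond, and C7 is terminal, with no other neighbour. C4-N2 is the single bond that ties the isocyano group to the skeleton, and it breaks. C4-C7 forms between C4 and that terminal carbon. The two changing bonds have C4 in common. Reactant and product have the same formula, so the step is an isomerisation. The product is the isomeric nitrile: C4 now bears C7 in place of N2, and the new cyano group ends in N2, with both formal charges gone. Both barriers count from the minimum at the reactant end of the path, at B3LYP-D3(BJ)/def2-SVP in the gas phase, with geometries and harmonic frequencies of that level; in this class one molecule passes through the saddle point. To the electronic barrier is added the change in zero-point energy, the energy that a molecule's vibrations keep even at absolute zero. The electronic barrier of this step, 44.6 kcal/mol, becomes 42.8 kcal/mol with zero-point energy: the correction amounts to -1.8 kcal/mol. The class is counted over 135 steps: their median correction is -1.7 kcal/mol, and four in five of them fall between -2.8 kcal/mol and -1.0 kcal/mol; the step told here lies inside that range. With only the electronic barrier of a further step in hand: take off 1.7 kcal/mol, keep 1.1 kcal/mol as margin; at least four of five counted steps lay inside. Tried on this step: 44.6 kcal/mol with 1.7 kcal/mol taken off comes to 42.9 kcal/mol; the calculation gives 42.8 kcal/mol: 0.1 kcal/mol off, inside the margin.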